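`N#C[C:1]([CH:8]=[CH2:4])=[CH2:3].C1CC1[CH:6]=[S:7]>>N#C[C:1]1=[CH:8][CH2:4][S:7][C@@H:6](C2CC2)[CH2:3]1`

`N#C[C:1]([CH:8]=[CH2:4])=[CH2:3].COC[CH:6]=[S:7]>>COC[C@@H:6]1[CH2:3][C:1](C#N)=[CH:8][CH2:4][S:7]1`

Each of the two reactions drawn here, read from left to right, is a hetero-Diels-Alder reaction of a diene with a thiocarbonyl compound.

The single change between the two structures is the group on C6: the cyclopropyl member carries a three-membered carbon ring there, joined through one of its ring carbons, and the methoxymethyl member carries a methylene group bearing a methoxy group. The diene is the same molecule in both members, a four-carbon chain running C3, C1, C8, C4, with the double bonds C3-C1 and C8-C4 at its ends and a cyano group on C1. Its partner in each member is a thiocarbonyl compound in which C6, bearing one hydrogen and the varied group, is double-bonded to S7. In both members the bonds C3-C6 and C4-S7 form. C6-S7 drops to a single bond, as do C3-C1 and C8-C4, C1-C8 rises to a double bond, and no bond breaks. The varied group stands directly on a reacting atom: C6 gains the new bond to C3 and keeps its bond to the group. Each product is a six-membered ring of C1, C8, C4, S7, C6 and C3, with one sulfur atom, the double bond C1-C8, the cyano group on C1 and the varied group on C6, a stereocentre as drawn.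

The two barriers have the same kind of zero: the separated molecules; the geometries come from B3LYP-D3(BJ)/def2-SVP for both kinds of energy, the harmonic frequencies from the same level; no lower barrier is named where the two lie within 1.0 kcal/mol; the numbers compared are barriers at B3LYP-D3(BJ)/def2-SVP in the gas phase; a zero-point-corrected energy holds the electronic energy and the zero-point energy of the harmonic vibrations.

For the cyclopropyl member the barrier in electronic energy is 6.2 kcal/mol, for the methoxymethyl member it is 2.0 kcal/mol, a gap of 4.2 kcal/mol with the methoxymethyl member as the lower.

In the zero-point-corrected energy the barrier is 7.5 kcal/mol for the cyclopropyl member and 3.5 kcal/mol for the methoxymethyl member; between the two lies a gap of 4.0 kcal/mol, the methoxymethyl member being the lower.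

Going from electronic energy to the zero-point-corrected energy, the barrier of the cyclopropyl member moves by +1.3 kcal/mol, that of the methoxymethyl member by +1.5 kcal/mol; the gap between the two, counted as the methoxymethyl member's barrier less the cyclopropyl member's, changes from -4.2 kcal/mol to -4.0 kcal/mol, by 0.2 kcal/mol.

Among 80 counted pairs that 107 reactions of the class form, barriers move by 1.3 kcal/mol in the median, gaps by 0.1 kcal/mol, each taken without its sign; in eight of ten pairs the gap moves by 0.3 kcal/mol at most; of the 57 pairs whose gap is called in electronic energy, the order in the zero-point-corrected energy is the same in 57, the reverse in none and too close to call in none; this pair is one of those counted.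

For a further pair of this class, the estimate of the gap in the zero-point-corrected energy is the gap in electronic energy, to within 0.3 kcal/mol in eight cases of ten; against a gap's 0.1 kcal/mol, a barrier's own median move is 1.3 kcal/mol: twice as much or more; how true the harmonic treatment is lies outside these numbers.

This pair's own move of the gap, 0.2 kcal/mol, lies within the 0.3 kcal/mol that covers eight cases of ten; the pair's order holds: the methoxymethyl member has the lower barrier in electronic energy and in the zero-point-corrected energy.

How often such an estimate holds was counted on some computed cases of the class; for further cases it may hold less often.

The members are compared by their exo transition states, and the endo ones are left out. The electronic barriers are better taken from ωB97M-V/def2-TZVP, which on the same geometries gives 12.4 kcal/mol for the cyclopropyl member and 9.0 kcal/mol for the methoxymethyl member.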